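Bonds to make and break, read off `Cl[C:5]#[N+:4][O-:1].CC(=O)[C:3]1=[CH:2]C(=O)C=CC1=O>>CC(=O)[C@@:3]12C(=O)C=CC(=O)[C@@H:2]1[O:1][N:4]=[C:5]2Cl`: C5-C3 and O1-C2 form, and nothing breaks outright as drawn. As drawn, from left to right, this step is a 1,3-dipolar cycloaddition of a nitrile oxide to an alkene.

The nitrile oxide is `[O-:1][N+:4]#[C:5]Cl`, a chain of three atoms, C5, N4 and O1. C5 carries a chlorine and is triply bonded to N4; N4 has a formal plus charge and O1 a formal minus charge. The alkene partner is `CC(=O)[C:3]1=[CH:2]C(=O)C=CC1=O`, a benzoquinone carrying an acetyl group. Its six-membered carbon ring has two ketone carbonyls facing each other across the ring and two carbon-carbon double bonds. The one that reacts is C3-C2. C3 carries the acetyl group, C2 carries a hydrogen, and each of the two is bonded to one of the ring carbonyl carbons. The other ring double bond bears hydrogens alone and stands unchanged in the product.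

The pairing of ends is fixed by the drawing: C5 of the nitrile oxide goes to the acetyl-bearing C3, and O1 goes to the hydrogen-bearing C2. C5-N4 drops to a double bond and C3-C2 drops to a single bond. O1-N4 is drawn as a single bond on both sides of the arrow, and the formal charges on N4 and O1 are gone in the product.

New in the product is a five-membered ring of C3, C2, O1, N4 and C5, fused to the six-membered ring along C3-C2. C3 is now a quaternary carbon that still bears the acetyl group, C2 bears O1 beside its hydrogen, and C5 keeps its chlorine.

Gas phase, electronic energies, barriers from the complex of the two partners; the geometries come from B3LYP-D3(BJ)/def2-SVP. From the separated molecules this step's barrier at B3LYP-D3(BJ)/def2-SVP reads -0.3 kcal/mol: the minus sign means that the saddle point lies below them; they first bind to a complex 8.6 kcal/mol below them, and from that complex the barriers here are counted. Keep basis-set superposition in mind: with a double-zeta basis, partners that sit close use each other's basis functions, so the complex and the saddle point both come out a few kcal/mol too low relative to the separated molecules. Between B3LYP-D3(BJ)/def2-SVP and ωB97M-V/def2-TZVP this step's barrier moves by +2.2 kcal/mol: from 8.3 kcal/mol to 10.5 kcal/mol. Its class, 1,474 steps computed alike, has a median of +2.7 kcal/mol for that change, with eight of ten from +1.7 kcal/mol to +3.5 kcal/mol: this step lies inside that span. What to allow for on a next step of this class computed alike: 1.0 kcal/mol around the barrier at B3LYP-D3(BJ)/def2-SVP with the class's median added, as in eight of ten or more of these steps. This step's own sum, 11.0 kcal/mol, misses its barrier at ωB97M-V/def2-TZVP by 0.5 kcal/mol: within the allowance; with nothing added the two barriers lie 2.2 kcal/mol apart; this step is itself among the 1,474 steps counted.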